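The acetyl(methyl)amino member: `CC(=O)N(C)[C:9]1=[CH:3][CH:2]=[CH:7][CH2:8][S:6]1>>CC(=O)N(C)[C:9](/[CH:3]=[CH:2]\[CH:7]=[CH2:8])=[S:6]`

The methoxycarbonyl member: `COC(=O)[C:9]1=[CH:3][CH:2]=[CH:7][CH2:8][S:6]1>>COC(=O)[C:9](/[CH:3]=[CH:2]\[CH:7]=[CH2:8])=[S:6]`

The pair shown is made of two reactions of a single class: from left to right as drawn, a six-electron ring opening of a 2H-thiopyran, in which the bond from sulfur to the saturated ring carbon breaks, to an open-chain thiocarbonyl compound with a cis middle double bond each time.

What stays the same in both reactions is the core on the left-hand side: a six-membered ring of one sulfur and five carbons. There, S6 is bonded to two ring carbons, the methylene carbon C8 and the group-bearing carbon C9. On the right-hand side the ring is gone: an open chain links the methylene end C8 through C7, C2 and C3 to C9, and S6 is bonded to C9 alone, as the sulfur of a thiocarbonyl. One bond breaks in both members, S6-C8. S6-C9, C8-C7 and C2-C3 each rises to a double bond, and these three double bonds are new on the right-hand side. C7-C2 and C3-C9 each drops to a single bond. The one group that changes sits on C9 on both sides: the acetyl(methyl)amino member has it bonded to C9 through nitrogen, the methoxycarbonyl member through its carbonyl carbon. C9 carries two of the bonds that change, S6-C9 and C3-C9, so the group stands on such an atom. Seen from the broken bond S6-C8, it stands one atom further off, on the neighbour of S6.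

Two reaction energies within 1.0 kcal/mol of each other are too close to call; otherwise the more negative one is named as the lower; the same structures, those optimised at B3LYP-D3(BJ)/def2-SVP, are used at both levels; right-hand side less left-hand side, taken between the reactant and the product, each at its lowest located minimum: that is either member's reaction energy; only the level changes; the reaction energies stay electronic and in the gas phase.

At B3LYP-D3(BJ)/def2-SVP the reaction energy of the acetyl(methyl)amino member is 11.2 kcal/mol and that of the methoxycarbonyl member 19.2 kcal/mol: a difference of 8.0 kcal/mol, and the acetyl(methyl)amino member lies lower.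

Taken at B3LYP-D3(BJ)/def2-TZVP, the reaction energy is 11.0 kcal/mol in the acetyl(methyl)amino member's case and 19.9 kcal/mol in the methoxycarbonyl member's: the acetyl(methyl)amino member is lower in reaction energy by 8.9 kcal/mol.

On paper, the methoxycarbonyl member's reaction forwards and the acetyl(methyl)amino member's backwards add up to an exchange, whose energy is the methoxycarbonyl member's reaction energy less the acetyl(methyl)amino member's.

As the level changes, the acetyl(methyl)amino member's reaction energy shifts by -0.2 kcal/mol, the methoxycarbonyl member's by +0.7 kcal/mol: the difference goes from +8.0 kcal/mol to +8.9 kcal/mol, a change of 0.9 kcal/mol.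

For 263 pairs from 242 reactions of the class, one reaction energy shifts by 0.6 kcal/mol and a pair's difference by 0.4 kcal/mol (median sizes); in eight pairs out of ten the difference changes by 0.7 kcal/mol at most; a lower member can be named at B3LYP-D3(BJ)/def2-SVP in 222 pairs: at B3LYP-D3(BJ)/def2-TZVP the same member is lower in 216, the other in none, and the call is too close in 6; that count includes this pair.

Given a further pair from this class, estimate the difference at B3LYP-D3(BJ)/def2-TZVP by the one at B3LYP-D3(BJ)/def2-SVP; eight times out of ten the two lie within 0.7 kcal/mol; the lower member stays the lower in 216 of 222 pairs that can be ranked; single reaction energies are shifted more, but less than twice as much: 0.6 kcal/mol against 0.4 kcal/mol in the median; the accuracy of either level is not what these counts test.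

This pair: a change of 0.9 kcal/mol in the difference, outside the 0.7 kcal/mol that covers eight pairs in ten; at B3LYP-D3(BJ)/def2-SVP as at B3LYP-D3(BJ)/def2-TZVP, the lower reaction energy belongs to the acetyl(methyl)amino member.

How often such an estimate holds was counted on some computed cases of the class; for further cases it may hold less often.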